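`O=[C:2]=[CH:8]Cl.C[CH:4]=[O:9]>>C[C@H:4]1[C@H:8](Cl)[C:2](=O)[O:9]1`

`O=[C:2]=[CH:8]F.C[CH:4]=[O:9]>>C[C@@H:4]1[C@@H:8](F)[C:2](=O)[O:9]1`

The two reactions drawn here belong to one class: read from left to right, each is a [2+2] cycloaddition of a ketene with a carbonyl compound to a beta-lactone.

What stays the same in both reactions is the aldehyde partner: acetaldehyde, with a methyl group on its carbonyl carbon C4 and the carbonyl oxygen O9. The ketene skeleton is also common to both: C2 carries the ketene oxygen and is double-bonded to C8, and C8 carries one hydrogen. In the chloro member and in the fluoro member alike, C8-C4 forms and C2-O9 forms, while C8-C2 drops to a single bond and C4-O9 drops to a single bond. The one thing changed is the halogen on C8: chlorine in the chloro member, fluorine in the fluoro member. That halogen sits directly on a reacting carbon, one that gains the new bond to C4. Each product is a four-membered lactone. Its ring runs through C4, C8, C2 and O9, with the methyl group on C4 and the halogen on C8, and C2 keeps its carbonyl oxygen.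

Electronic energy and the level B3LYP-D3(BJ)/def2-SVP apply to every barrier here; each structure is the one optimised in the gas phase, with the solvent model added by a single-point calculation; which barrier is the lower is said only for gaps over 1.0 kcal/mol; a barrier means, for both members, the height above the separated molecules.

The chloro member comes to a barrier of 12.2 kcal/mol in the gas phase, the fluoro member to one of 7.6 kcal/mol: the two lie 4.6 kcal/mol apart, and the fluoro member has the lower barrier.

For the chloro member the barrier in a conductor-like polarizable continuum model of toluene is 11.4 kcal/mol, for the fluoro member it is 7.2 kcal/mol: the two lie 4.2 kcal/mol apart, and the fluoro member has the lower barrier.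

Set against the gas phase, the conductor-like model of toluene moves the chloro member's barrier by -0.8 kcal/mol and the fluoro member's by -0.4 kcal/mol; with its sign, as the fluoro member's barrier less the chloro member's, the gap reads -4.6 kcal/mol and then -4.2 kcal/mol: a move of 0.4 kcal/mol.

Across 458 counted pairs of 356 reactions in this class, a barrier's move has a median size of 0.5 kcal/mol, a gap's move one of 0.3 kcal/mol, and eight of ten gaps move by no more than 0.7 kcal/mol; counted over the 335 pairs whose gap is called in the gas phase: the same order in the conductor-like model of toluene in 318, the other order in none, too close to call in 17; this pair is among those counted.

Where a further pair of the class comes in, the gap in the gas phase carries over to the conductor-like model of toluene as it is, within 0.7 kcal/mol in eight cases of ten; a single barrier moves further, though by less than twice as much: 0.5 kcal/mol in the median against 0.3 kcal/mol; these numbers are on the change of medium alone, not on how true the continuum model is.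

With 0.4 kcal/mol, the move of this pair's gap lies within the allowance of 0.7 kcal/mol; and the order stands: the lower barrier is the fluoro member's in the gas phase and in the conductor-like model of toluene.

How often such an estimate holds was counted on some computed cases of the class; for further cases it may hold less often.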